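`c1cc([C+]([CH:3]=[CH2:7])[CH:1]=[CH2:6])co1>>c1cc(C2=[CH:1][CH2:6][CH2:7][CH+:3]2)co1`

`COC[C+]([CH:3]=[CH2:7])[CH:1]=[CH2:6]>>COCC1=[CH:1][CH2:6][CH2:7][CH+:3]1`

Read from left to right, both reactions drawn here are of one class: each is a 4 pi electrocyclic ring closure of a pentadienyl cation.

The one change between the two structures is the group on the middle carbon of the cation. The 3-furyl member carries a furan ring there, joined through a ring carbon that is not next to the ring oxygen; the methoxymethyl member carries a methylene carbon that bears a methoxy group. The rest of the molecule is the same in both: a positively charged middle carbon with a vinyl arm on each side, C1 joined to the end carbon C6 on one arm, and C3 joined to the end carbon C7 on the other.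

In both members the new bond is C7-C6, formed between the two end carbons, and no bond breaks as drawn. C7-C3 drops to a single bond, and so does C1-C6. The middle carbon is joined to C1 and C3 and lies two bonds from each of C6 and C7, which puts the changed group further off from the new bond. In each product, the middle carbon is double-bonded to C1, and the positive charge stands on C3. Each product is a five-membered carbon ring, with the furan ring or the methoxymethyl group still attached to it.

At 1.0 kcal/mol or less a gap counts as too close to call; both members' barriers are counted from the reactant at its lowest located minimum; all barriers here are electronic energies from one level, B3LYP-D3(BJ)/def2-SVP; each structure is the one optimised in the gas phase, with the solvent model added by a single-point calculation.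

In the gas phase one finds a barrier of 16.1 kcal/mol for the 3-furyl member and of 8.6 kcal/mol for the methoxymethyl member: the methoxymethyl member has the lower barrier, by 7.5 kcal/mol.

The 3-furyl member comes to a barrier of 14.2 kcal/mol in a conductor-like polarizable continuum model of toluene, the methoxymethyl member to one of 7.8 kcal/mol: the two lie 6.4 kcal/mol apart, and the methoxymethyl member has the lower barrier.

Going from the gas phase to the conductor-like model of toluene, the barrier of the 3-furyl member moves by -1.9 kcal/mol, that of the methoxymethyl member by -0.8 kcal/mol; the gap between the two, counted as the methoxymethyl member's barrier less the 3-furyl member's, changes from -7.5 kcal/mol to -6.4 kcal/mol, by 1.1 kcal/mol.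

Among 44 counted pairs that 31 reactions of the class form, a gap moves by 0.7 kcal/mol in the median where a barrier moves by 1.4 kcal/mol (sizes alone), and by 1.1 kcal/mol or less in eight pairs of ten; 39 of the pairs have a gap that is called in the gas phase: in the conductor-like model of toluene the order is kept in 37 of these, turned round in none and too close to call in 2; this pair is one of those counted.

When a further pair of the class is taken up, the gap in the gas phase stands for the gap in the conductor-like model of toluene, give or take 1.1 kcal/mol in eight cases of ten; a single barrier is another matter: its median move, 1.4 kcal/mol, is at least twice the gap's, 0.7 kcal/mol; the 1.1 kcal/mol comes from the spread of the gaps' moves and says nothing of the error of the continuum model.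

This pair's own move of the gap, 1.1 kcal/mol, lies within the 1.1 kcal/mol that covers eight cases of ten; the order of the two holds, with the methoxymethyl member the lower in the gas phase as in the conductor-like model of toluene.

How often such an estimate holds was counted on some computed cases of the class; for further cases it may hold less often.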